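Note to self, start with what hangs on the reacting atoms. In `c1ccc([N-:7][N+:6]#[CH:8])cc1` a phenyl group sits on N7 and C8 carries one hydrogen, while in `COC[C:3]#[N:2]` a methoxymethyl group sits on C3. The product side is `COC[c:3]1[n:7](-c2ccccc2)[n:6][cH:8][n:2]1`. The step drawn here, read from left to right, is a 1,3-dipolar cycloaddition of a nitrile imine to a nitrile.

The first molecule is an open chain of three atoms: N7 holds a formal negative charge and is singly bonded to N6, which holds a formal positive charge and is triply bonded to C8. The second is a nitrile with an ether oxygen in its side chain: the methylene carbon lies between that oxygen and C3, and C3 is triply bonded to N2. The product is a neutral triazole, a five-membered ring with three nitrogens and two carbons. Two bonds are new on the product side, C8-N2 and N7-C3. N2-C3 and C8-N6, both drawn triple on the left, are double in a Kekulé form of the ring. Both formal charges are gone. The phenyl group and the methoxymethyl group now stand on neighbouring ring atoms, and N2 and N6 carry no substituent.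

Only the level of the energy changes: the geometries are those of B3LYP-D3(BJ)/def2-SVP; reaction energies are differences between the separate, relaxed molecules of the two sides; all energies are electronic energies in the gas phase. At M06-2X/def2-TZVP this step's reaction energy is -81.4 kcal/mol; at ωB97M-V/def2-TZVP it is -84.8 kcal/mol; the shift is -3.4 kcal/mol. Within the class, over 63 counted steps, the shift has a median of -2.6 kcal/mol, eight of ten from -3.4 kcal/mol to -1.9 kcal/mol; this step is among those counted and lies at the lower end of that span. Given a further step of the class, its reaction energy at M06-2X/def2-TZVP less 2.6 kcal/mol stands for the one at ωB97M-V/def2-TZVP; the margin is 0.8 kcal/mol, that span's farthest reach from its median; such a margin covers the move from one level to the other and says nothing of the error left at the second. For this step the rule yields -81.4 kcal/mol less 2.6 kcal/mol, that is -84.0 kcal/mol; the calculation at ωB97M-V/def2-TZVP has -84.8 kcal/mol, 0.8 kcal/mol away, inside the margin.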